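`O=[c:1]1[o:6][c:2](-c2ccc(-c3cccc(Cl)c3)s2)[n:8][s:9]1`

C1 carries the exocyclic carbonyl oxygen and is bonded to O6 and S9. C2 is bonded to O6 and N8, and it bears a thiophene ring, which in turn carries a chlorophenyl ring. N8 and S9 are bonded to each other, which closes a five-membered ring. The reaction as drawn is `O=[c:1]1[o:6][c:2](-c2ccc(-c3cccc(Cl)c3)s2)[n:8][s:9]1>>O=[C:1]=[O:6].Clc1cccc(-c2ccc([C:2]#[N+:8][S-:9])s2)c1`.

The step drawn here, read from left to right, is a loss of carbon dioxide from a 1,3,4-oxathiazol-2-one to a nitrile sulfide.

Two ring bonds must break, C2-O6 and S9-C1. C1 departs with O6 and the carbonyl oxygen, while C2, N8 and S9 remain on the thiophene. What should one expect from these structures alone? The forecaster pictured both ring bonds stretching in one concerted event. Conjugation with the thiophene should lower the transition state, since charge on N8 and S9 could spread into that ring. The forecaster reasoned that the strong bonds of carbon dioxide would roughly pay for the new dipole. The forecaster thought the nitrile sulfide fragile, so the balance should end uphill.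

A sceptic first asks how the energies are counted. Energies are given in electronic energy at ωB97M-V/def2-TZVP//B3LYP-D3(BJ)/def2-SVP in the gas phase, unless something else is named, and a barrier is counted from the reactant at its lowest located minimum. The climb comes out as a barrier of 42.3 kcal/mol in electronic energy above the reactant at its lowest located minimum at ωB97M-V/def2-TZVP//B3LYP-D3(BJ)/def2-SVP in the gas phase. The blind forecast of 32.0 kcal/mol for the barrier in electronic energy above the reactant at its lowest located minimum at ωB97M-V/def2-TZVP//B3LYP-D3(BJ)/def2-SVP in the gas phase was 10.3 kcal/mol too low.

Is a bare electronic energy enough? Zero-point energy is the vibrational energy that a molecule keeps even at absolute zero. Counting it leaves a barrier of 40.2 kcal/mol in electronic energy with zero-point energy above the reactant at its lowest located minimum at ωB97M-V/def2-TZVP//B3LYP-D3(BJ)/def2-SVP in the gas phase. What about enthalpy? The calculation has a barrier of 40.7 kcal/mol in enthalpy above the reactant at its lowest located minimum at ωB97M-V/def2-TZVP//B3LYP-D3(BJ)/def2-SVP in the gas phase. And free energy? The harmonic treatment brings a barrier of 38.6 kcal/mol in free energy (harmonic, 1 atm) above the reactant at its lowest located minimum at ωB97M-V/def2-TZVP//B3LYP-D3(BJ)/def2-SVP in the gas phase. How much depends on the low modes? Their treatment after Grimme brings a barrier of 39.2 kcal/mol in free energy (low modes after Grimme, 1 atm) above the reactant at its lowest located minimum at ωB97M-V/def2-TZVP//B3LYP-D3(BJ)/def2-SVP in the gas phase. What does the standard state do? The two treatments then come to a barrier of 38.6 kcal/mol in free energy (harmonic, 1 M) above the reactant at its lowest located minimum at ωB97M-V/def2-TZVP//B3LYP-D3(BJ)/def2-SVP in the gas phase and a barrier of 39.2 kcal/mol in free energy (low modes after Grimme, 1 M) above the reactant at its lowest located minimum at ωB97M-V/def2-TZVP//B3LYP-D3(BJ)/def2-SVP in the gas phase.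

From where should the count start? The minimum at the reactant end of the path is a starting point of its own, and from it the calculation has a barrier of 42.3 kcal/mol in electronic energy above the minimum at the reactant end of the path at ωB97M-V/def2-TZVP//B3LYP-D3(BJ)/def2-SVP in the gas phase.

Where does the step lead? The path shows an 18.0 kcal/mol reaction energy in electronic energy between the minima at the two ends of the path at ωB97M-V/def2-TZVP//B3LYP-D3(BJ)/def2-SVP in the gas phase. The same minima show a 7.7 kcal/mol reaction energy in electronic energy between the minima at the two ends of the path at B3LYP-D3(BJ)/def2-SVP in the gas phase. The final comparison is a 22.2 kcal/mol reaction energy in electronic energy between the separate, relaxed molecules of the two sides at ωB97M-V/def2-TZVP//B3LYP-D3(BJ)/def2-SVP in the gas phase. The blind forecast of 6.0 kcal/mol for the reaction energy in electronic energy between the separate, relaxed molecules of the two sides at ωB97M-V/def2-TZVP//B3LYP-D3(BJ)/def2-SVP in the gas phase was 16.2 kcal/mol too low.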